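Student: In `C[C:5]#[N+:7][O-:8].C/[N:2]=[CH:3]/CC(F)F>>C[C:5]1=[N:7][O:8][C@H:3](CC(F)F)[N:2]1C`, which bonds have to be made and broken, and how large is the barrier of this step?

Tutor: Two bonds have to be made, C5-N2 and O8-C3, and no atom leaves its partner. What gives way is bond order: C5-N7 goes from a triple to a double bond, and N2-C3 drops to a single bond. The step drawn here, read from left to right, is a 1,3-dipolar cycloaddition of a nitrile oxide to an imine. In the nitrile oxide, C5 carries a methyl group and is triply bonded to N7, which bears a positive formal charge; N7 is bonded to O8, which bears a negative formal charge. In the imine, N2 carries a methyl group, and C3 carries one hydrogen and a methylene group that leads on to a carbon with two fluorines. The product `C[C:5]1=[N:7][O:8][C@H:3](CC(F)F)[N:2]1C` is a ring of five atoms, running C5, N7, O8, C3, N2, and it bears no formal charge. In that ring N2 is bonded to three carbons, and C3 is a stereocentre, drawn as one configuration.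

Every barrier is taken from the separated molecules; no structure was relaxed in a solvent model: each such model acts on the gas-phase geometries as they are; one level serves throughout, B3LYP-D3(BJ)/def2-SVP, and the energies are electronic. This step's barrier stands at 5.4 kcal/mol in the gas phase and at 7.8 kcal/mol in a conductor-like polarizable continuum model of acetonitrile: a change of +2.4 kcal/mol. Looking at all 73 counted steps of this class, the shift of the barrier has +2.2 kcal/mol as its median and +0.6 kcal/mol to +3.2 kcal/mol as the span of eight in ten; this step, itself counted, lies within that span. Where a further step of this class comes in, the barrier in the gas phase plus 2.2 kcal/mol serves as the estimate of the one in the conductor-like model of acetonitrile, plus or minus 1.6 kcal/mol, the span's greatest distance from the median; that margin is on the change of medium alone; at 1.6 kcal/mol the margin is over half of the median's 2.2 kcal/mol: the rule says which way the barrier shifts rather than how far. Carried out on this step, the rule gives 5.4 kcal/mol plus 2.2 kcal/mol, that is 7.6 kcal/mol; in the conductor-like model of acetonitrile the calculation finds 7.8 kcal/mol; the two lie 0.2 kcal/mol apart, inside the margin; the barrier in the gas phase, left as it is, lies 2.4 kcal/mol from the value computed in the conductor-like model of acetonitrile.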